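`[H]/[N:7]=[C:2](/O)[CH3:9]`

Let us take a small rearrangement today and walk along its path slowly.

Begin with the ring in which everything happens: three atoms, C2, N7 and C9. In the reactant `[H]/[N:7]=[C:2](/O)[CH3:9]` two sides of that triangle are already bonds. C2 is joined to N7 by the drawn double bond, and C2 carries the methyl carbon C9. C2 also carries a hydroxyl group, and N7 carries one hydrogen. The third side, between C9 and N7, is open. Now look at the product `[H]/[O+]=[C-:2]\[NH:7][CH3:9]`. The methyl group sits on nitrogen, and C2 keeps only its oxygen and its nitrogen as neighbours, drawn with a formal negative charge beside a positively charged oxygen. So what has to happen? C9-N7 forms, C9-C2 breaks, and the methyl group goes from one end of the C2-N7 link to the other.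

That leaves you with questions. How high is the barrier? Where along the path does the transition state lie? And how far has each of the two bonds to C9 come when the molecule gets there?

Two conventions, then we set off. For the energies, the level is B3LYP-D3(BJ)/def2-SVP in the gas phase and the energies are given in electronic energy, unless something else is named; a barrier is counted from the minimum at the reactant end of the path. For the bonds, the bond orders are of Wiberg's kind, in the IAO basis.

Start near the reactant end and look at the methyl carbon and its two partners: 3% into the stretch of the path in which the bonds change, the electronic energy at B3LYP-D3(BJ)/def2-SVP in the gas phase stands at 65.1 kcal/mol above the minimum at the reactant end of the path; C9-N7 is 2.14 Å long (bond order 0.07), C9-C2 is 1.68 Å long (0.93).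

Next, where is the top? According to the calculation, the transition state lies at 47% of the stretch of the path in which the bonds change. What does the triangle look like there? Keep your eye on both distances from C9: 47% into the stretch of the path in which the bonds change, the electronic energy at B3LYP-D3(BJ)/def2-SVP in the gas phase stands at 99.6 kcal/mol above the minimum at the reactant end of the path; C9-N7 is 1.90 Å long (bond order 0.50), C9-C2 is 1.88 Å long (0.51). How do the two bonds stand against each other at that place? The computed bond orders say that C9-C2 and C9-N7 are about equally far along at the transition state. You can ask the same thing of each bond separately: C9-C2 is half changed at 46% of the stretch of the path in which the bonds change, and C9-N7 is half changed at 47% of that stretch. As for the character of the saddle point, judged by how far the bond changes have come, the transition state is central. Is there a pause anywhere on the way, some resting place for the methyl group? The answer of the calculation is that the path has a single stage.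

Now the height. The climb to this three-membered arrangement is a barrier in electronic energy above the minimum at the reactant end of the path at B3LYP-D3(BJ)/def2-SVP in the gas phase that comes to 99.6 kcal/mol. On the same geometries, a second functional yields a barrier in electronic energy above the minimum at the reactant end of the path at ωB97M-V/def2-TZVP//B3LYP-D3(BJ)/def2-SVP in the gas phase that comes to 96.3 kcal/mol.

Go on past the top toward the product end. What is there to look at? Again the methyl carbon, now with nitrogen as the partner to watch and C2 as the one being left: 95% into the stretch of the path in which the bonds change, the electronic energy at B3LYP-D3(BJ)/def2-SVP in the gas phase stands at 75.1 kcal/mol above the minimum at the reactant end of the path; C9-N7 is 1.57 Å long (bond order 0.91), C9-C2 is 2.11 Å long (0.11).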